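In `CC(=O)[N:4]=[S@@:1](c1ccccc1Cl)[CH2:7][C:9](C)=[CH2:5]>>CC(=O)[N:4]([CH2:5][C:9](C)=[CH2:7])[S:1]c1ccccc1Cl`, which bonds have to change to get from the left side to the right?

C5-N4 has to be made and C7-S1 has to be broken. As drawn, from left to right, this step is a [2,3] rearrangement of an allyl sulfilimine to an N-allyl sulfenamide.

Take the left side first. S1 is the sulfur of the sulfilimine, and it is bonded to three atoms: N4 by a double bond, C7 by a single bond, and a carbon of a phenyl ring whose neighbouring ring carbon carries chlorine. The drawing gives S1 a stereo mark. N4 bears an acetyl group. C7 is a methylene group bonded to C9, and C9 carries a methyl group and a double bond to C5, a terminal methylene group. The reacting atoms therefore run in one chain: N4, S1, C7, C9, C5, with the two ends of the new bond at its far ends.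

On the right stands the sulfenamide. The new bond C5-N4 gives N4 three single bonds, to the acetyl carbon, to S1 and to C5. C7-S1 is lost, and the sulfur-nitrogen bond, drawn double on the left, is drawn single on the right. S1 now has two neighbours, N4 and the ring carbon, and its drawing carries no stereo mark. C5-C9 drops to a single bond and C9-C7 rises to a double bond. C7 is now the terminal methylene group, and C5 is the methylene group on nitrogen.

The geometries, the harmonic frequencies and the energies all come from one level, B3LYP-D3(BJ)/def2-SVP in the gas phase; in this class one molecule becomes another; both reaction energies are differences between the reactant and the product, each at its lowest located minimum, product side less reactant side. For this step the calculation gives a reaction energy of -30.1 kcal/mol in electronic energy and of -29.2 kcal/mol with zero-point energy: its correction is +0.9 kcal/mol. Zero-point energy is what vibrations hold even at absolute zero, and the correction is its change from the reactant side to the product side; no molecule is gained or lost here, so the correction reflects stiffer or softer vibrations, not more or fewer of them. Whatever the class, over 17,607 computed steps in which one molecule becomes another, the largest with 26 non-hydrogen atoms, the corrections have their median at 0.0 kcal/mol; -0.9 kcal/mol to +1.9 kcal/mol holds four in five; for any such step of a class not counted here the rule by the count of molecules lets the electronic reaction energy stand as the estimate; margin 1.9 kcal/mol. Among 70 counted steps of this class the median correction is +1.1 kcal/mol; +0.6 kcal/mol to +1.3 kcal/mol holds four in five; this step's own correction lies inside that range. The class's rule gives a further step's reaction energy with zero-point energy as its electronic reaction energy plus 1.1 kcal/mol, and its margin is 0.5 kcal/mol, and at least four in five of the counted corrections lie that near the median; the two margins come from how far the corrections scatter; the error of the level itself is in neither. Here the rule by the count of molecules leaves -30.1 kcal/mol as it stands, and the calculation gives -29.2 kcal/mol: a gap of 0.9 kcal/mol, inside that rule's margin of 1.9 kcal/mol. Worked with the class's median, -30.1 kcal/mol plus 1.1 kcal/mol comes to -29.0 kcal/mol, which lies 0.2 kcal/mol from the computed -29.2 kcal/mol, inside the class's margin of 0.5 kcal/mol; on this step the class's rule is the closer of the two. Oxidised sulfur needs a larger basis than def2-SVP. With the geometries unchanged, a better level, ωB97M-V/def2-TZVP, gives this step an electronic reaction energy of -24.6 kcal/mol.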